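`CC(=O)[C@H:2]([C:5](C)=[O:6])[SiH:8](C)C`

Note to self, start from the drawing: the reactant's central carbon C2 carries one hydrogen, a dimethylsilyl group attached through Si8, and two acetyl groups, and the labelled one of those is C5 with its methyl group and its carbonyl oxygen O6. Silicon here has one hydrogen and two methyl groups on it besides C2. The step as drawn: `CC(=O)[C@H:2]([C:5](C)=[O:6])[SiH:8](C)C>>CC(=O)/[CH:2]=[C:5](/C)[O:6][SiH:8](C)C`. The step drawn here, read from left to right, is a 1,3-shift of a silyl group from carbon to oxygen.

Left side, then: a diketone with silicon bonded directly to the carbon between its two carbonyl groups. Right side: a silyl enol ether that also holds a ketone, where C2 bears the unlabelled acetyl group and one hydrogen, and C5 bears the methyl group and O6. O6, a terminal carbonyl oxygen on the left, is a bridge between C5 and Si8 on the right. New on the product side is the Si8-O6 bond; the Si8-C2 bond is gone. C2-C5 rises to a double bond. C5-O6 drops to a single bond.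

Each reaction energy is taken between the reactant and the product, each at its lowest located minimum; both levels are run on one set of geometries, from B3LYP-D3(BJ)/def2-SVP; the energies are electronic, in the gas phase. The reaction energy of this step is -14.6 kcal/mol at M06-2X/def2-TZVP, -12.6 kcal/mol at ωB97M-V/def2-TZVP, a shift of +2.0 kcal/mol. Among the 203 steps counted for this class, the median shift is +2.9 kcal/mol, with eight of ten between +2.5 kcal/mol and +3.4 kcal/mol; this step, one of those counted, lies under that span. For a further step in this class, the class's rule gives its reaction energy at ωB97M-V/def2-TZVP as the one at M06-2X/def2-TZVP plus 2.9 kcal/mol, allowing 0.5 kcal/mol (how far the span above reaches from its median); the margin is on the shift between the two levels alone, not on how accurate either level is. For this step the rule yields -14.6 kcal/mol plus 2.9 kcal/mol, that is -11.7 kcal/mol, where ωB97M-V/def2-TZVP gives -12.6 kcal/mol; the difference, 0.9 kcal/mol, is outside the margin.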